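`Br[C:8]([CH:6]=[CH2:5])=[CH2:1].FC[CH:2]=[O:3]`

Bromine sits on C8, an inner carbon of the diene, bonded directly to the reacting methylene end C1. The other reacting end, the methylene C5, is bonded to C6, which bears hydrogen. On the partner, the aldehyde carbon C2 carries a fluoromethyl group, and O3 is its carbonyl oxygen. The step as drawn is `Br[C:8]([CH:6]=[CH2:5])=[CH2:1].FC[CH:2]=[O:3]>>FC[C@@H:2]1[CH2:1][C:8](Br)=[CH:6][CH2:5][O:3]1`. As drawn, from left to right, this step is a hetero-Diels-Alder reaction of a diene with a heterodienophile.

Two bonds form, C1-C2 and C5-O3, and the product is a ring of six atoms with bromine on C8. C2-O3 drops to a single bond, C1-C8 drops to a single bond, C6-C5 drops to a single bond, and C8-C6 rises to a double bond. The saddle point is endo, with its reacting atoms in a ring of six atoms. It and the minima on both sides were optimised at B3LYP-D3(BJ)/def2-SVP in the gas phase, and every other level in this discussion is a single point on those structures. How high is the barrier, how much energy does the step release, and how far do these numbers differ from one level to another?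

Unless something else is named, an energy here is an electronic energy at B3LYP-D3(BJ)/def2-SVP in the gas phase and a barrier is counted from the separated molecules. For this step the calculation gives a barrier of 15.1 kcal/mol at B3LYP-D3(BJ)/def2-SVP in the gas phase, in electronic energy, above the separated molecules. The step comes with a reaction energy of -31.4 kcal/mol at B3LYP-D3(BJ)/def2-SVP in the gas phase, in electronic energy, between the separate, relaxed molecules of the two sides.

The basis set is the first thing to vary, under the same functional. One alternative basis set yields a barrier of 14.2 kcal/mol at B3LYP-D3(BJ)/6-31G(d)//B3LYP-D3(BJ)/def2-SVP in the gas phase, in electronic energy, above the separated molecules. Beside it stands a reaction energy of -31.7 kcal/mol at B3LYP-D3(BJ)/6-31G(d)//B3LYP-D3(BJ)/def2-SVP in the gas phase, in electronic energy, between the separate, relaxed molecules of the two sides. Going from B3LYP-D3(BJ)/def2-SVP to B3LYP-D3(BJ)/6-31G(d)//B3LYP-D3(BJ)/def2-SVP, in electronic energy in the gas phase, moves the barrier, counted from the separated molecules, by 0.9 kcal/mol: the two values count as about the same. A third basis set brings a barrier of 19.5 kcal/mol at B3LYP-D3(BJ)/def2-TZVP//B3LYP-D3(BJ)/def2-SVP in the gas phase, in electronic energy, above the separated molecules. Here the step comes with a reaction energy of -24.1 kcal/mol at B3LYP-D3(BJ)/def2-TZVP//B3LYP-D3(BJ)/def2-SVP in the gas phase, in electronic energy, between the separate, relaxed molecules of the two sides. Going from B3LYP-D3(BJ)/def2-SVP to B3LYP-D3(BJ)/def2-TZVP//B3LYP-D3(BJ)/def2-SVP, in electronic energy in the gas phase, raises the barrier, counted from the separated molecules, by 4.4 kcal/mol.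

Now the functional changes, and the basis set returns to that of the optimisation. This pairing yields a barrier of 13.2 kcal/mol at PBE0-D3(BJ)/def2-SVP//B3LYP-D3(BJ)/def2-SVP in the gas phase, in electronic energy, above the separated molecules. Alongside it stands a reaction energy of -40.0 kcal/mol at PBE0-D3(BJ)/def2-SVP//B3LYP-D3(BJ)/def2-SVP in the gas phase, in electronic energy, between the separate, relaxed molecules of the two sides. Going from B3LYP-D3(BJ)/def2-SVP to PBE0-D3(BJ)/def2-SVP//B3LYP-D3(BJ)/def2-SVP, in electronic energy in the gas phase, lowers the barrier, counted from the separated molecules, by 1.9 kcal/mol. The same functional is then paired with the larger basis set. That level brings a barrier of 16.5 kcal/mol at PBE0-D3(BJ)/def2-TZVP//B3LYP-D3(BJ)/def2-SVP in the gas phase, in electronic energy, above the separated molecules. With it comes a reaction energy of -34.3 kcal/mol at PBE0-D3(BJ)/def2-TZVP//B3LYP-D3(BJ)/def2-SVP in the gas phase, in electronic energy, between the separate, relaxed molecules of the two sides. Going from B3LYP-D3(BJ)/def2-SVP to PBE0-D3(BJ)/def2-TZVP//B3LYP-D3(BJ)/def2-SVP, in electronic energy in the gas phase, raises the barrier, counted from the separated molecules, by 1.4 kcal/mol.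

One level remains, a third functional with that larger basis set. Its single point yields a barrier of 21.3 kcal/mol at ωB97M-V/def2-TZVP//B3LYP-D3(BJ)/def2-SVP in the gas phase, in electronic energy, above the separated molecules. For the step it also yields a reaction energy of -31.0 kcal/mol at ωB97M-V/def2-TZVP//B3LYP-D3(BJ)/def2-SVP in the gas phase, in electronic energy, between the separate, relaxed molecules of the two sides. Going from B3LYP-D3(BJ)/def2-SVP to ωB97M-V/def2-TZVP//B3LYP-D3(BJ)/def2-SVP, in electronic energy in the gas phase, raises the barrier, counted from the separated molecules, by 6.2 kcal/mol.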